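`N#CC[N:2]=[N+:9]=[N-:4].C[Se][CH:7]=[CH2:8]`

Five atoms make up the ring in which the bonds change at the saddle point: N2, N9 and N4 of the azide, C7 and C8 of the alkene. The azide is `N#CCN=[N+]=[N-]`, a chain of three nitrogens hanging on a methylene group that also carries a cyano group. The alkene is `C=C[Se]C`, a vinyl group bonded to selenium, with a methyl group on the other side of the selenium. With labels the step is `N#CC[N:2]=[N+:9]=[N-:4].C[Se][CH:7]=[CH2:8]>>C[Se][C@H:7]1[N:2](CC#N)[N:9]=[N:4][CH2:8]1`.

Reading the drawn structures forward, N2 is the nitrogen that bears the cyanomethyl group, and C7 is the alkene carbon that bears the selenium. N2-C7 forms. N4 is the free end of the azide and C8 is the methylene end of the alkene. N4-C8 forms as well. C7-C8 drops to a single bond, and N2-N9 drops to a single bond too. The product `C[Se][C@@H]1CN=NN1CC#N` is a ring of three nitrogens and two carbons, with a nitrogen-nitrogen double bond left in it and the selenium group next to the substituted nitrogen.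

As somebody who only wants to know how high the hill is, I first need the convention: barriers are counted from the separated molecules; unless something else is named they are given in electronic energy, in the gas phase, at B3LYP-D3(BJ)/def2-SVP. The saddle point and the minima on both sides were optimised at that level, and every other level is a single point on those structures.

What does the barrier look like once the level is changed? How many kcal/mol lie between one named level and another for this one saddle point?

The shifts come before the barriers. To begin with the dispersion term, at B3LYP-D3(BJ)/def2-SVP, in electronic energy, the D3(BJ) dispersion term lowers the barrier, counted from the separated molecules, by 8.9 kcal/mol. Going on to the next name, in electronic energy in the gas phase, the change from B3LYP-D3(BJ)/def2-SVP to PBE0-D3(BJ)/def2-TZVP//B3LYP-D3(BJ)/def2-SVP raises the barrier, counted from the separated molecules, by 3.6 kcal/mol. Then, in electronic energy in the gas phase, the change from B3LYP-D3(BJ)/def2-SVP to ωB97X-D/def2-SVP//B3LYP-D3(BJ)/def2-SVP raises the barrier, counted from the separated molecules, by 5.1 kcal/mol. To close the series of shifts, in electronic energy in the gas phase, the change from B3LYP-D3(BJ)/def2-SVP to ωB97X-D/def2-TZVP//B3LYP-D3(BJ)/def2-SVP raises the barrier, counted from the separated molecules, by 9.2 kcal/mol.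

Now the barriers themselves, one after another. The saddle point has a 10.2 kcal/mol barrier in electronic energy above the separated molecules at B3LYP-D3(BJ)/def2-SVP in the gas phase. The calculation finds also a 19.1 kcal/mol barrier in electronic energy above the separated molecules at B3LYP/def2-SVP//B3LYP-D3(BJ)/def2-SVP in the gas phase. Next in the order stands a 13.8 kcal/mol barrier in electronic energy above the separated molecules at PBE0-D3(BJ)/def2-TZVP//B3LYP-D3(BJ)/def2-SVP in the gas phase. Then comes a 15.3 kcal/mol barrier in electronic energy above the separated molecules at ωB97X-D/def2-SVP//B3LYP-D3(BJ)/def2-SVP in the gas phase. The final entry of the series is a 19.4 kcal/mol barrier in electronic energy above the separated molecules at ωB97X-D/def2-TZVP//B3LYP-D3(BJ)/def2-SVP in the gas phase.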